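Notes to self on the hydrosulfide plus ammonium salt case. On seeing the structures, the forecaster thought of a back-side substitution at a saturated carbon. The anion is `[SH-:9]` and the cation is `CC(C)[CH2:3][N+:5](C)(C)C`. The given changes are that S9-C3 forms and C3-N5 breaks, which leaves `CC(C)[CH2:3][SH:9]` and `CN(C)C`. Both changes sit at the same carbon, C3, a methylene group that carries an isopropyl group on one side and the trimethylammonium nitrogen on the other.

How the forecaster got to its barrier. The forecaster reasoned that a primary carbon should be an easy place to attack. It reasoned that the two methyl groups on the neighbouring carbon would get in the way of the incoming sulfur, so that the barrier should go up somewhat against an unbranched centre. The forecaster judged the ammonium group a reasonable leaving group, because the nitrogen would depart as a neutral amine. It thought that the positive charge on nitrogen should make C3 open to attack. The forecaster pictured hydrosulfide as a soft and strongly nucleophilic anion. In the forecaster's view the polar medium would screen the attraction between anion and cation, so the climb should start from partners that do not feel each other.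

How it got to the lengths and the look of the saddle point. The forecaster argued that a large sulfur would form partial bonds at long range, so the new bond should still be well stretched against a full single bond. It expected the leaving bond to be clearly lengthened as well. The forecaster assumed that cancelling the charges would release energy, which should pull the saddle point toward the reactant side. It reasoned that the branching would work the other way. The forecaster concluded that the transition state would be central.

Now the calculation, item by item. For naming: partner A is `[SH-:9]`, which bears S9, and partner B is `CC(C)[CH2:3][N+:5](C)(C)C`, which bears C3 and N5. Geometry comes ahead of energy here. In the optimised structures I find C3-N5 at 1.52 Å at the reactant end of the path as the starting value of the leaving bond, and S9-C3 at 1.86 Å at the product end of the path as the final value of the new one. At the saddle point the sulfur side has S9-C3 at 2.56 Å at the transition state. On that length, the forecast of 2.50 Å for S9-C3 was 0.06 Å too short, which counts as a hit. The nitrogen side of the same structure has C3-N5 at 2.15 Å. The forecast of 2.10 Å for C3-N5 was 0.05 Å too short, which counts as a hit.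

Next question: how high is the climb? Convention to remember for the energies: the level is M06-2X/def2-TZVP//B3LYP-D3(BJ)/ma-def2-SVP (with p functions on hydrogen) in a conductor-like polarizable continuum model of acetonitrile and the energies are given in electronic energy, unless something else is named; a barrier is counted from the separated molecules; the geometries were optimised in that medium too. At the level of the geometries the computed value is a barrier in electronic energy above the separated molecules at B3LYP-D3(BJ)/ma-def2-SVP (with p functions on hydrogen) in a conductor-like polarizable continuum model of acetonitrile that comes to 23.6 kcal/mol. It can be split between the partners: the 0.0 kcal/mol of electronic energy to distort partner A, the 36.6 kcal/mol of electronic energy to distort partner B and the electronic interaction energy of -13.0 kcal/mol between them add up to the barrier of 23.6 kcal/mol in electronic energy above the separated molecules at B3LYP-D3(BJ)/ma-def2-SVP (with p functions on hydrogen) in a conductor-like polarizable continuum model of acetonitrile. The single-point energies on those geometries yield a barrier in electronic energy above the separated molecules at M06-2X/def2-TZVP//B3LYP-D3(BJ)/ma-def2-SVP (with p functions on hydrogen) in a conductor-like polarizable continuum model of acetonitrile that comes to 27.9 kcal/mol. Concerning the barrier, the blind forecast of 21.0 kcal/mol for the barrier in electronic energy above the separated molecules at M06-2X/def2-TZVP//B3LYP-D3(BJ)/ma-def2-SVP (with p functions on hydrogen) in a conductor-like polarizable continuum model of acetonitrile was 6.9 kcal/mol too low. For the whole step the calculation has a reaction energy in electronic energy between the separate, relaxed molecules of the two sides at M06-2X/def2-TZVP//B3LYP-D3(BJ)/ma-def2-SVP (with p functions on hydrogen) in a conductor-like polarizable continuum model of acetonitrile that comes to -4.9 kcal/mol.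

Last question: where on the way from reactants to products does the saddle point lie? A definition is needed here: bond orders are Wiberg bond orders in the IAO basis and charges are IAO charges, at B3LYP-D3(BJ)/ma-def2-SVP (with p functions on hydrogen). The saddle point shows an S9-C3 bond order of 0.43 at the transition state and a C3-N5 bond order of 0.37. Counted as progress, S9-C3 has covered 43% of the way to its product bond order, and C3-N5 has covered 60% of the way to its product bond order. Averaged, the two forming and breaking bonds have made 51% of their change in bond order on average. On charge flow, partner A has given up 0.36 e of charge at the transition state. For the position of the saddle point, the blind forecast that the transition state would be central holds: the transition state is central.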